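`C[C:2](=[O:8])[CH:5]=[C:6]=[O:10].C[C:4](c1c(F)c(F)c(F)c(F)c1F)=[O:1]>>C[C:2]1=[CH:5][C:6](=[O:10])[O:1][C@@:4](C)(c2c(F)c(F)c(F)c(F)c2F)[O:8]1`

`C[C:2](=[O:8])[CH:5]=[C:6]=[O:10].C[C:4](c1cccc(C(F)(F)F)c1)=[O:1]>>C[C:2]1=[CH:5][C:6](=[O:10])[O:1][C@:4](C)(c2cccc(C(F)(F)F)c2)[O:8]1`

The pair shown is made of two reactions of a single class: each time, from left to right as drawn, a [4+2] cycloaddition of an alpha-oxoketene with a carbonyl compound to a 1,3-dioxin-4-one.

Both reactions have the same alpha-oxoketene on the left-hand side: C2 carries a methyl group and the carbonyl oxygen O8 and is joined to C5, C5 is doubly bonded to C6, and C6 is doubly bonded to O10. Its partner in each reaction is a methyl ketone, with the carbonyl carbon C4 doubly bonded to O1. The right-hand side of each reaction is a single molecule with a six-membered ring that contains two oxygen atoms. The ring runs C2, C5, C6, O1, C4, O8 and closes back on C2. Two bonds form, O8-C4 and C6-O1. C4-O1, O8-C2 and C5-C6 each drop to a single bond, and C2-C5 rises to a double bond. No bond between two atoms is lost. The one group that is changed is the ring group on C4. The pentafluorophenyl member has a pentafluorophenyl ring there, with fluorine on all five remaining ring carbons. The 3-(trifluoromethyl)phenyl member has a phenyl ring with a trifluoromethyl group meta to the ring carbon bound to C4. On both sides of each reaction this group sits directly on C4, an atom whose bonds change. The fluorine atoms and the trifluoromethyl group stand on the ring, away from the atoms whose bonds change.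

Right-hand side less left-hand side, taken between the separate, relaxed molecules of the two sides: that is either member's reaction energy; at neither level is a structure relaxed again: reactants and products stand as optimised at B3LYP-D3(BJ)/def2-SVP; the reaction energies compared are electronic ones, for the gas phase; two reaction energies within 1.0 kcal/mol of each other are too close to call; otherwise the more negative one is named as the lower.

Taken at B3LYP-D3(BJ)/def2-SVP, the reaction energy is -29.3 kcal/mol in the pentafluorophenyl member's case and -29.4 kcal/mol in the 3-(trifluoromethyl)phenyl member's: too close to call, the difference being 0.1 kcal/mol.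

At B3LYP-D3(BJ)/def2-TZVP the reaction energy of the pentafluorophenyl member is -20.7 kcal/mol and that of the 3-(trifluoromethyl)phenyl member -22.1 kcal/mol; the two differ by 1.4 kcal/mol, with the 3-(trifluoromethyl)phenyl member the lower.

On paper, the 3-(trifluoromethyl)phenyl member's reaction forwards and the pentafluorophenyl member's backwards add up to an exchange, whose energy is the 3-(trifluoromethyl)phenyl member's reaction energy less the pentafluorophenyl member's.

Putting B3LYP-D3(BJ)/def2-TZVP in place of B3LYP-D3(BJ)/def2-SVP shifts the pentafluorophenyl member's reaction energy by +8.6 kcal/mol and the 3-(trifluoromethyl)phenyl member's by +7.3 kcal/mol; the difference was -0.1 kcal/mol and becomes -1.4 kcal/mol: a change of 1.3 kcal/mol.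

The count for this class covers 828 pairs built from 470 reactions: the median shift of a reaction energy is 7.5 kcal/mol in size, the median change of a difference 0.5 kcal/mol; eight in ten differences change by 1.0 kcal/mol or less; for the 555 pairs that can be ranked at B3LYP-D3(BJ)/def2-SVP, the ranking at B3LYP-D3(BJ)/def2-TZVP is the same in 506, reversed in none and too close to call in 49; this pair is one of the pairs counted for the class.

For a pair of the class that was not counted, the difference at B3LYP-D3(BJ)/def2-SVP is kept as the estimate at B3LYP-D3(BJ)/def2-TZVP, with 1.0 kcal/mol either way covering eight cases out of ten; of the 555 ranked pairs the ranking survives in 506; single reaction energies are shifted at least twice as much, 7.5 kcal/mol against 0.5 kcal/mol in the median; the 1.0 kcal/mol reflects how the differences scatter, not how accurate either level is.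

The rule, applied to this pair, misses by 1.3 kcal/mol, outside the 1.0 kcal/mol allowed; at B3LYP-D3(BJ)/def2-SVP no lower member can be named, while at B3LYP-D3(BJ)/def2-TZVP the 3-(trifluoromethyl)phenyl member lies lower.

How often such an estimate holds was counted on some computed cases of the class; for further cases it may hold less often.

B3LYP-D3(BJ)/def2-TZVP puts the reaction energies too high: on the same geometries ωB97M-V/def2-TZVP gives -28.1 kcal/mol for the pentafluorophenyl member and -29.0 kcal/mol for the 3-(trifluoromethyl)phenyl member.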